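State which bonds change in the step `CC(=O)OC[c:3]1cc[c:1]([O:9][CH2:2][CH:11]=[CH2:7])[cH:8][cH:6]1>>CC(=O)OC[C:3]1=[CH:6][C@@H:8]([CH2:7][CH:11]=[CH2:2])[C:1](=[O:9])C=C1`, in what sequence, and how high the barrier stands.

In the drawn reactant, O9 sits on the ring carbon C1 and carries the allyl chain. C2 is the methylene bound to O9, C11 is the middle carbon of the chain, and C7 is the methylene end of its double bond. C8 is the ring carbon next to C1, and C6 is the ring carbon next to C8. C3, the ring carbon opposite C1, bears a methylene that carries the ester group. As drawn, from left to right, this step is a Claisen-type [3,3]-sigmatropic rearrangement of an allyl vinyl or allyl aryl ether, sulfide or amine.

One bond forms and one breaks: C8-C7 forms and O9-C2 breaks. As drawn, C1-O9 rises to a double bond, C2-C11 rises to a double bond and C11-C7 drops to a single bond. In the ring, C6-C3 rises to a double bond, while C8-C1 and C8-C6 drop to single bonds.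

The forecaster reasoned that the boat form would be a less favourable arrangement than a chair. It reasoned that losing the benzene ring would raise the whole barrier. It expected the distant group on C3 to change little. The forecaster argued that O9-C2 would lengthen early because O9 would gain ketone character. It expected C8-C7 to form later because C8 would have to sacrifice part of the ring's benzene character. The forecaster judged that the transition state would be central because the energy should keep rising until the new bond had developed. The forecaster concluded that both bond changes would pass through one transition state with no intermediate, so the path should have a single stage.

For the numbers, the level is B3LYP-D3(BJ)/def2-SVP in the gas phase, the energies are given in electronic energy and a barrier is counted from the minimum at the reactant end of the path, unless something else is named. The transition state computed for this step is a boat; the chair lies lower in energy. By bond order is meant the Wiberg bond order in the IAO basis, by charge the IAO charge.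

The two bonds to look at are O9-C2 and C8-C7: at 23% of the stretch of the path in which the bonds change, the electronic energy at B3LYP-D3(BJ)/def2-SVP in the gas phase is 29.2 kcal/mol above the minimum at the reactant end of the path, with C8-C7 at 2.58 Å (bond order 0.08), O9-C2 at 1.83 Å (0.63).

Where does the transition state lie? The transition state is reached at 55% of the stretch of the path in which the bonds change. The blind forecast that the transition state would be central holds: at the transition state the two forming and breaking bonds stand, on average, at 55% of their change in bond order; under 40% counts as early and over 60% as late, so it is central; the per cent of the stretch measures something else, the place on the way.

Do O9-C2 and C8-C7 change together or one after the other? O9-C2 has made half of its change by 35% of the stretch of the path in which the bonds change. C8-C7 has made half of its change by 65% of that stretch. On the sequence of the two bonds, the blind forecast that O9-C2 would change before C8-C7 along the path holds: along the path C8-C7 lags behind O9-C2.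

How many stages does the path have? The forecast that the path would run in one stage holds: the path has a single stage.

How high is the barrier? The calculation gives a barrier of 44.9 kcal/mol in electronic energy above the minimum at the reactant end of the path at ωB97M-V/def2-TZVP//B3LYP-D3(BJ)/def2-SVP in the gas phase. The path itself has a barrier of 37.5 kcal/mol in electronic energy above the minimum at the reactant end of the path at B3LYP-D3(BJ)/def2-SVP in the gas phase. The blind forecast of 34.0 kcal/mol for the barrier in electronic energy above the minimum at the reactant end of the path at B3LYP-D3(BJ)/def2-SVP in the gas phase came out 3.5 kcal/mol too low.

Then look again at C8-C7 and O9-C2: at 76% of the stretch of the path in which the bonds change, the electronic energy at B3LYP-D3(BJ)/def2-SVP in the gas phase is 33.8 kcal/mol above the minimum at the reactant end of the path, with C8-C7 at 2.00 Å (bond order 0.62), O9-C2 at 2.44 Å (0.08). The path goes on beyond the point at 76% of that stretch: the energy there is still 21.1 kcal/mol above the minimum at the product end of the path. The step has a reaction energy that comes to 12.7 kcal/mol in electronic energy between the minima at the two ends of the path at B3LYP-D3(BJ)/def2-SVP in the gas phase.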